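In the reaction `O=[C:2]=[CH:5]Cl.CC(C)OC[CH:6]=[O:8]>>CC(C)OC[C@H:6]1[C@@H:5](Cl)[C:2](=O)[O:8]1`, the ketene `O=[C:2]=[CH:5]Cl` supplies C2 and C5. C5 carries a chlorine atom and a hydrogen atom and is doubly bonded to C2. C2 carries the terminal oxygen of the ketene by a second double bond, so it has two neighbours, each joined to it by a double bond. The aldehyde `CC(C)OC[CH:6]=[O:8]` supplies C6 and O8. C6 bears one hydrogen atom and a methylene group, and it is doubly bonded to O8. The methylene group leads on to an ether oxygen that carries an isopropyl group. That ether oxygen thus stands two bonds from C6, and its own connections stay as they are in the product, as does the chlorine atom on C5.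

The product `CC(C)OC[C@@H:6]1[O:8][C:2](=O)[C@@H:5]1Cl` is a lactone: a ring of four atoms, three carbons and one oxygen, with a carbonyl group as one of its members. One ring carbon bears the chlorine atom, and its neighbour bears the ether side chain. Two bonds form. C5-C6 joins the chlorine-bearing carbon of the ketene to the aldehyde carbon, and C2-O8 joins the central carbon of the ketene to the aldehyde oxygen. C5-C2 drops to a single bond, and C6-O8 drops to a single bond. The terminal oxygen on C2 stays doubly bonded and becomes the carbonyl oxygen of the lactone. C5 and C6 each end with four different substituents, and the product is drawn with a defined configuration at both. No bond to hydrogen changes. The next question is how high the barrier to this change is.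

Each number in a solvent rests on single points at the gas-phase geometries, in electronic energy at B3LYP-D3(BJ)/def2-SVP, and is set against the gas phase; the barrier is counted from the complex of the two partners; up to 0.5 kcal/mol counts as about the same. The calculation finds a barrier of 22.0 kcal/mol in the gas phase. In acetonitrile the conductor-like model lowers the barrier by 1.1 kcal/mol and SMD lowers it by 1.6 kcal/mol. In toluene the conductor-like model lowers the barrier by 0.6 kcal/mol and SMD lowers it by 0.7 kcal/mol. Acetonitrile and toluene leave the barrier about where the other does, 0.5 kcal/mol apart, both in the conductor-like model. The charges are IAO charges. The labelled atoms are C2 and C5 of the ketene and C6 and O8 of the aldehyde: C5-C6 and C2-O8 are the new bonds, and C5-C2 and C6-O8 each drop to a single bond. At the transition state the labelled atoms bear 0.16 e less charge, signs aside, than at the reactant end of the path. In every 100 steps computed alike whose labelled atoms bear over 0.10 e less charge, signs aside, at the transition state, acetonitrile in the conductor-like model lowers the barrier in 31, raises it in 33 and leaves it about the same in 36: this step belongs to the 31 with the lower barrier; in SMD acetonitrile lowers this step's barrier.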